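`CCOC(=O)CC[C@H:3]([CH3:1])[O:7][C:9](SC)=[S:2]>>CCOC(=O)CC[CH:3]=[CH2:1].CS[C:9](=[O:7])[SH:2]`

`CS[C:9](=[S:2])[O:7][C@H:3](CCC(=O)C(F)(F)F)[CH3:1]>>CS[C:9]([SH:2])=[O:7].O=C(CC[CH:3]=[CH2:1])C(F)(F)F`

One class holds both reactions shown: taken from left to right as drawn, either one is a Chugaev elimination.

The ethoxycarbonyl member and the trifluoroacetyl member share one reacting unit. On the left-hand side of each stands one molecule in which C3 carries the methyl carbon C1, with H1 among the hydrogens of C1, and the oxygen O7. O7 links C3 to C9, and C9 bears the double-bonded sulfur S2 and a methylthio group. On the right-hand side of each stand two molecules. One is an alkene with C1 and C3 as its double-bonded carbons. The other is built on C9, which now holds O7 as a carbonyl oxygen, the thiol sulfur S2 with the former H1 on it, and the methylthio group. The right-hand side has one bond that the left-hand side lacks, H1-S2, while C1-H1 and C3-O7 are gone. C1-C3 rises to a double bond, O7-C9 rises to a double bond, and C9-S2 drops to a single bond.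

The two members differ in the group that ends the carbon chain on C3: an ethyl ester group in the ethoxycarbonyl member, and a ketone carbonyl bearing a trifluoromethyl group in the trifluoroacetyl member. Two methylene carbons separate this group from C3 on the left-hand side, and the same two separate it from C3 in the alkene on the right-hand side. That places it beyond the atoms whose bonds change, on both sides.

The structures of reactants and products were optimised once, in the gas phase, and both media use them; both reaction energies are defined alike: the difference between the separate, relaxed molecules of the two sides, with the left-hand side subtracted; what is compared throughout is the electronic reaction energy at B3LYP-D3(BJ)/def2-SVP; lower means further towards the negative; at 1.0 kcal/mol or less apart, two reaction energies are too close to call.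

In the gas phase, 21.9 kcal/mol is computed as the reaction energy of the ethoxycarbonyl member, 19.4 kcal/mol as that of the trifluoroacetyl member: the trifluoroacetyl member is lower in reaction energy by 2.5 kcal/mol.

The ethoxycarbonyl member's reaction energy in a conductor-like polarizable continuum model of toluene amounts to 21.0 kcal/mol, the trifluoroacetyl member's to 18.5 kcal/mol; the difference comes to 2.5 kcal/mol, and the lower value belongs to the trifluoroacetyl member.

Run the trifluoroacetyl member's reaction forwards and the ethoxycarbonyl member's backwards, on paper: the energy of that exchange is the trifluoroacetyl member's reaction energy less the ethoxycarbonyl member's.

The ethoxycarbonyl member's reaction energy shifts by -0.9 kcal/mol between the gas phase and the conductor-like model of toluene; the trifluoroacetyl member's shifts by -0.9 kcal/mol; the difference is -2.5 kcal/mol both times: unchanged to the tenth.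

The count for this class covers 75 pairs built from 92 reactions: the median sizes are 0.6 kcal/mol for the shift of a reaction energy and 0.2 kcal/mol for the change of a difference; in eight pairs out of ten the change stays at 0.5 kcal/mol or less; ranking is possible in the gas phase for 61 pairs: in the conductor-like model of toluene the ranking comes out the same in 60, opposite in none, too close to call in 1; this pair is part of that count.

If the pair is a new one of this class, no correction is applied: the difference in the gas phase is taken over in the conductor-like model of toluene, and eight times out of ten that misses by 0.5 kcal/mol or less; the ranking is kept in 60 of 61 ranked pairs; single reaction energies are shifted at least twice as much, 0.6 kcal/mol against 0.2 kcal/mol in the median; whether the continuum model is right in itself, these counts do not say.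

In this pair the difference is the same to the tenth at both settings, within the rule's 0.5 kcal/mol; the ranking is the same both times: the trifluoroacetyl member lies lower in the gas phase and in the conductor-like model of toluene.

How often such an estimate holds was counted on some computed cases of the class; for further cases it may hold less often.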